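`[CH2:3]=[N+:2]=[N-:5].COC[C:1](C)=[CH2:9]`

The reacting atoms of this cycloaddition form a ring of five atoms at the transition state: C3, N2 and N5 come from the diazo compound `[CH2:3]=[N+:2]=[N-:5]`, while C1 and C9 come from the alkene `COC[C:1](C)=[CH2:9]`. In the diazo partner C3 is a methylene carbon, N2 carries the formal positive charge and the terminal N5 carries the formal negative charge. In the alkene C9 is the unsubstituted methylene end, whereas C1 bears a methyl group and a methoxymethyl group. The product `COC[C@:1]1(C)[N:5]=[N:2][CH2:3][CH2:9]1` is a five-membered heterocycle in which the two nitrogen atoms are joined by a double bond and C1 has become a quaternary stereocentre.

Reading the drawn structures against each other gives the list of changes. C3-C9 forms and N5-C1 forms, which closes the ring. C3-N2 drops to a single bond, and C9-C1 drops to a single bond. The nitrogen-nitrogen link is drawn double on both sides of the equation, and its change is a matter of computed bond order only.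

Three questions remain open once the structures have been read. Where do the two pairs of bonding atoms stand, and what is the energy, at the reactant end of the stretch in which the bonds change? Where on that stretch does the transition state lie, and how high is it? How far has each new bond come at the product end?

Two conventions are needed for what comes next: bond orders are Wiberg bond orders in the IAO basis and charges are IAO charges. In addition, energies are given in electronic energy at B3LYP-D3(BJ)/def2-SVP in the gas phase, unless something else is named, and a barrier is counted from the complex of the two partners.

The place to look at the reactant end is the pair of contacts between the termini of the diazo unit and the two alkene carbons. In the calculation, at 1% of the stretch of the path in which the bonds change the electronic energy at B3LYP-D3(BJ)/def2-SVP in the gas phase is 8.4 kcal/mol above the complex of the two partners, with C3-C9 at 2.70 Å (bond order 0.06), N5-C1 at 2.65 Å (0.04).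

The next matter is the location of the saddle point on this scale. As computed, the transition state lies at 36% of the stretch of the path in which the bonds change, and judged by how far the bond changes have come, the transition state is early. Regarding the form of the profile, the path has a single stage. At the saddle point the system stands at a 17.4 kcal/mol barrier in electronic energy above the complex of the two partners at B3LYP-D3(BJ)/def2-SVP in the gas phase. A single-point evaluation on the same geometry yields a 19.8 kcal/mol barrier in electronic energy above the complex of the two partners at ωB97M-V/def2-TZVP//B3LYP-D3(BJ)/def2-SVP in the gas phase.

How do the two new bonds progress along the path? The available markers are the midpoints of each change: C3-C9 is half changed at 44% of the stretch of the path in which the bonds change, and N5-C1 is half changed at 53% of that stretch.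

What remains is the product end, where the quantities of interest are again the two ring-closing distances, their bond orders and the energy relative to the starting complex. For this closing part of the path the optimised structures show that at 96% of the stretch of the path in which the bonds change the electronic energy at B3LYP-D3(BJ)/def2-SVP in the gas phase is 21.3 kcal/mol below the complex of the two partners, with C3-C9 at 1.56 Å (bond order 0.98), N5-C1 at 1.71 Å (0.84).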